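Notes to self on this cycloaddition, starting from what is drawn. The first reactant is `CC[N+:5](=[CH2:8])[O-:9]`. Its reacting atoms are the methylene carbon C8, the positively charged nitrogen N5 and the negatively charged oxygen O9. N5 carries an ethyl group, C8 carries only hydrogens, and O9 is bonded to nothing but N5. The second reactant is `N#CC[CH:7]=[CH2:4]`. C4 is the terminal methylene end of the alkene, and C7 is the inner alkene carbon, which carries a methylene group that in turn holds the cyano group. The cyano group is therefore one carbon removed from the reacting atoms.

The product is `CC[N:5]1[CH2:8][CH2:4][C@H:7](CC#N)[O:9]1`, a saturated ring of five atoms with nitrogen and oxygen as neighbours and the cyanomethyl group on the carbon next to oxygen. Reading reactants against product, two bonds form: C8-C4 is a new bond between the two methylene ends, and O9-C7 is a new bond from oxygen to the substituted alkene carbon. C8-N5 drops to a single bond, and C4-C7 drops to a single bond as well. The formal charges on N5 and O9 are gone in the product. At the transition state the reacting atoms form a ring of five atoms, and the arrangement is the exo one.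

Questions to carry along the path. How long are C8-C4 and O9-C7 at each stop, and what bond orders go with these lengths? Where on the path does the transition state lie? How high is the barrier? Does the path have one stage or two?

Conventions, written down once: the charges are IAO charges and the bond orders are of Wiberg's kind, in the IAO basis. For the energies, the level is B3LYP-D3(BJ)/def2-SVP in the gas phase and the energies are given in electronic energy, unless something else is named; a barrier is counted from the complex of the two partners.

First stop, on the reactant side of the top, looking at the two gaps that must close: at 25% of the stretch of the path in which the bonds change the electronic energy at B3LYP-D3(BJ)/def2-SVP in the gas phase is 7.1 kcal/mol above the complex of the two partners, with C8-C4 at 2.53 Å (bond order 0.12), O9-C7 at 2.39 Å (0.11).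

Next thing to locate is the top itself. In the calculation, the transition state comes at 51% of the stretch of the path in which the bonds change. By a separate criterion, judged by how far the bond changes have come, the transition state is early. On the question of stages, the path runs in one stage.

Second stop, on the product side of the top. Same two contacts to look at, and the energy beside them: at 77% of the stretch of the path in which the bonds change the electronic energy at B3LYP-D3(BJ)/def2-SVP in the gas phase is 0.8 kcal/mol above the complex of the two partners, with C8-C4 at 1.79 Å (bond order 0.81), O9-C7 at 1.88 Å (0.64).

For each of the two new bonds there is also a midpoint of its change. The computed path says that C8-C4 is half changed at 56% of the stretch of the path in which the bonds change. Likewise, O9-C7 is half changed at 62% of that stretch.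

Now the height. The path's own top corresponds to a 12.2 kcal/mol barrier in electronic energy above the complex of the two partners at B3LYP-D3(BJ)/def2-SVP in the gas phase. Single points on the same geometries give a 15.6 kcal/mol barrier in electronic energy above the complex of the two partners at ωB97M-V/def2-TZVP//B3LYP-D3(BJ)/def2-SVP in the gas phase.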